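Question: which bonds change in each of the two reactions drawn here, and how do the two stand to each other in the calculation?

The starting structure `C/[C:3](=[N:10]/[H])[CH2:14]O[C:16](O)=[O:1]` belongs to the first reaction; the starting structures `C[CH2:8]/[C:2](CN)=[N:15]\[H]` and `[NH:11]=[CH2:13]` belong to the second reaction. The lone starting molecule is an open chain. Its carbon C3 carries a methyl group, the methylene carbon C14 and a double bond to the nitrogen N10, and N10 bears the hydrogen H10. That end of the chain is an imine. From C14 a single oxygen leads on to the carbon C16, and C16 carries a hydroxyl group and a double bond to the oxygen O1. C16 thus holds three oxygens: the linking oxygen, the hydroxyl oxygen and O1. That end of the chain is a carbonate group with one free hydroxyl group. The chain has two double bonds, C3-N10 at one end and C16-O1 at the other, with C14 and the linking oxygen between them.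

The open-chain molecule of the second reaction has an imine end of the same kind: C2 is doubly bonded to N15, and N15 bears the hydrogen H15. C2 also carries two carbon groups, an ethyl group attached through its methylene carbon C8 and an aminomethyl group. Its partner is a bare imine of two heavy atoms: the methylene carbon C13 is doubly bonded to N11, and N11 bears one hydrogen.

The products of the first reaction are `O[C:16]1([OH:1])O[CH2:14]1` and `C[C:3]#[N:10]`. The one is a three-membered ring of C16, C14 and the oxygen that linked them, with two hydroxyl groups on C16, one of them built on O1. The other is a methyl group on a cyano group, with C3 triple-bonded to N10. Read atom by atom, C14-C16 forms and closes the ring, O1-H10 forms, C14-C3 breaks and N10-H10 breaks. C3-N10 rises to a triple bond, and C16-O1 drops to a single bond. The methylene carbon C14 thus leaves C3 for C16, and H10 leaves N10 for O1. At the transition state the reacting atoms C14, C16, O1, H10, N10 and C3 form a ring of six atoms.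

The products of the second reaction are `NC[C:2]#[N:15]` and `C[CH2:8][CH2:13][NH2:11]`. The former keeps the aminomethyl group, now on a cyano group, with C2 triple-bonded to N15. The latter is a straight three-carbon chain with an amino group at its end: the methyl group, C8, C13 and N11 stand in a row. Here C13-C8 forms, N11-H15 forms, C8-C2 breaks and H15-N15 breaks. C2-N15 rises to a triple bond, and C13-N11 drops to a single bond. The ethyl group thus leaves C2 for C13, and H15 leaves N15 for N11. At the transition state the reacting atoms C8, C13, N11, H15, N15 and C2 form a ring of six atoms.

The two drawings share a plan. In each, an imine carbon gives up a carbon group, the imine nitrogen gives up its hydrogen, and the imine end becomes a cyano group. In each, the carbon group goes to the carbon of another double bond, and the hydrogen goes to the other atom of that double bond. In each, two bonds form and two break.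

The drawings also part in several ways. In the first reaction the double bond that takes up the group is a carbon-oxygen bond in the same molecule, and the moving group stays tied to that carbon through the linking oxygen, so a ring closes. In the second reaction that double bond is a carbon-nitrogen bond in a separate molecule, and both products are open chains. Neither the amino group of the aminomethyl group nor the hydroxyl group of the carbonate end is among the atoms whose bonds change. Both reactions end with two molecules. Counted at the head of each drawing, and with the hydrogens in view, the second reaction starts from two molecules, the first reaction from one; in both a hydrogen is among the atoms whose bonds form or break.

All barriers here stand at ωB97M-V/def2-TZVP on geometries from B3LYP-D3(BJ)/def2-SVP in the gas phase; the first reaction's barriers are counted from the minimum at the reactant end of the path, the second's from the separated molecules. Zero-point and thermal terms come from a frequency calculation at B3LYP-D3(BJ)/def2-SVP, at 298.15 K. The chain that splits into a ring and a cyano fragment comes up here, then the imine with its partner.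

For the first reaction, in kcal/mol: 79.8 in electronic energy, 74.6 with zero-point energy, 74.4 as an enthalpy, 75.5 as a free energy (harmonic, 1 atm), 75.0 as a free energy (low modes after Grimme, 1 M). The second reaction's barrier in kcal/mol: electronic energy 70.9; with zero-point energy 70.0; enthalpy 69.3; free energy (harmonic, 1 atm) 82.0; free energy (low modes after Grimme, 1 M) 80.0.

The imine and its small partner are two separate molecules at the start of their drawing, and the chain is one. From 1 atm to 1 M: the second reaction's free-energy barrier, in which two molecules become one saddle point, falls by 1.9 kcal/mol at 298.15 K (RT ln 24.46); the first reaction's, in which one species goes in, stays as it is. Apart from the standard state, the last step moves the first reaction's barrier by -0.5 and the second's by -0.1 kcal/mol: the low modes' treatment after Grimme.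

Between the chain that splits in two and the imine that hands its ethyl group to a partner, the first reaction's barrier is the higher by 8.9 kcal/mol in electronic energy and the lower by 5.0 kcal/mol in free energy (low modes after Grimme, 1 M): the two have changed places. The first reaction closes a three-membered ring, and the second reaction leaves an open chain with an amino group at its end. Counted as the first reaction's barrier less the second's, the gap goes from +8.9 kcal/mol in electronic energy to -5.0 kcal/mol in free energy (low modes after Grimme, 1 M); of this change by -13.9 kcal/mol, zero-point energy gives -4.3, the step to enthalpy +0.5, the step to free energy -11.6 and the last step +1.5 kcal/mol. The largest of the four parts is that of the step to free energy; the step to free energy and the last step pull against each other. On one side stands the chain with its single starting structure, on the other the imine with its partner, and from enthalpy to free energy (harmonic, 1 atm) the second reaction's barrier shifts by +12.7 and the first reaction's by +1.1 kcal/mol; 11.6 kcal/mol lies between the two steps, and the higher one is the second reaction's.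

One molecule goes in at the head of the first reaction, and one structure stands at its saddle point. Of the first reaction's step of +1.1 kcal/mol from enthalpy to free energy (harmonic, 1 atm), translation gives 0.0, rotation 0.0, the vibrations +1.1 kcal/mol. The imine and its partner are one structure at the saddle point of the second reaction, where C13-C8 forms between them. The second reaction's step from enthalpy to free energy (harmonic, 1 atm), +12.7 kcal/mol, by its parts: +10.5 from translation, +4.8 from rotation, -2.6 kcal/mol from vibrations. Free partners stand on the starting side of the second reaction alone, and translation and rotation, the motion of whole molecules, move the second reaction's barrier by +15.3 and the first reaction's by 0.0 kcal/mol: in the second reaction the vibrations give back a part of what the lost motion costs. For the chain and the imine with its partner, the step from enthalpy to free energy is the higher for the reaction from two molecules, as in 100 of 100 pairs of this kind. At the saddle point the two partners are one structure: what were free motions of two whole molecules are vibrations of one; that costs entropy, and so free energy at 298.15 K.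

The two drawings also share a hydrogen that leaves an imine nitrogen, and for both reactions adding zero-point energy moves the first reaction's barrier by -5.2 and the second reaction's by -0.9 kcal/mol: the first reaction's step is the lower by 4.3 kcal/mol.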